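`N#Cc1cccc([C:4]2=[CH:7][CH2:8][CH2:6]2)c1>>N#Cc1cccc([C:4]([CH:7]=[CH2:8])=[CH2:6])c1`

`CC(C)(C)O[C:4]1=[CH:7][CH2:8][CH2:6]1>>CC(C)(C)O[C:4]([CH:7]=[CH2:8])=[CH2:6]`

As drawn, from left to right, either reaction is an electrocyclic ring opening of a cyclobutene.

What stays the same in the 3-cyanophenyl member and the tert-butoxy member is the four-membered carbon ring and what happens to it. Each reactant is a cyclobutene in which C4 and C7 carry the ring double bond and C8 and C6 are methylene carbons, with C8 joined to C7 and C6 joined to C4. In both reactions the ring opens at the single bond between the two methylene carbons: C8-C6 breaks. C4-C6 rises to a double bond, C8-C7 rises to a double bond, and C7-C4 drops to a single bond. The one group that differs sits on C4. In the 3-cyanophenyl member it is a benzene ring bound through a ring carbon, with the cyano group meta to that carbon; in the tert-butoxy member it is an oxygen bound to C4 and carrying a tert-butyl group. C4 is not an end of the breaking bond; it is bonded to C6, which is one end of that bond. Each product is an open-chain conjugated diene, with methylene ends at C6 and C8, a hydrogen on C7, and the group on C4.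

The two barriers have the same kind of zero: the reactant at its lowest located minimum; all barriers here are electronic energies in the gas phase; no structure is optimised anew for either level: the geometries are those of B3LYP-D3(BJ)/def2-SVP; no lower barrier is named where the two lie within 1.0 kcal/mol. At B3LYP-D3(BJ)/def2-SVP one finds a barrier of 35.4 kcal/mol for the 3-cyanophenyl member and of 36.9 kcal/mol for the tert-butoxy member, a gap of 1.5 kcal/mol with the 3-cyanophenyl member as the lower. The 3-cyanophenyl member's barrier stands at 33.2 kcal/mol and the tert-butoxy member's at 34.8 kcal/mol at B3LYP-D3(BJ)/def2-TZVP; the gap is 1.6 kcal/mol, and the lower barrier is the 3-cyanophenyl member's. From B3LYP-D3(BJ)/def2-SVP to B3LYP-D3(BJ)/def2-TZVP the 3-cyanophenyl member's barrier moves by -2.2 kcal/mol and the tert-butoxy member's by -2.1 kcal/mol; with its sign, as the tert-butoxy member's barrier less the 3-cyanophenyl member's, the gap reads +1.5 kcal/mol and then +1.6 kcal/mol: a move of 0.1 kcal/mol. For the 177 pairs counted in this class, which 120 reactions make up, by size, the median move is 2.2 kcal/mol for a barrier and 0.1 kcal/mol for a gap, and eight gaps of ten move by 0.4 kcal/mol or less; among the 110 pairs with a called gap at B3LYP-D3(BJ)/def2-SVP the order is the same at B3LYP-D3(BJ)/def2-TZVP for 98, the other way round for none and too close to call for 12; this pair is one of those counted. If a further pair of this class is in question, what the gap is at B3LYP-D3(BJ)/def2-SVP serves as the estimate at B3LYP-D3(BJ)/def2-TZVP, and eight of ten stay within 0.4 kcal/mol of that; a single barrier is another matter: its median move, 2.2 kcal/mol, is at least twice the gap's, 0.1 kcal/mol; what is counted is what the change of level does to a pair's gap, not the error of either level. The gap of this pair moves by 0.1 kcal/mol, which lies within the 0.4 kcal/mol that covers eight cases of ten; the order of the two holds, with the 3-cyanophenyl member the lower at B3LYP-D3(BJ)/def2-SVP as at B3LYP-D3(BJ)/def2-TZVP.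

How often such an estimate holds was counted on some computed cases of the class; for further cases it may hold less often.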